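Which bonds have to be made and broken in this step, `C[c:1]1[n:3][n:7][cH:2][n:9][n:8]1.C[Si](C)(C)[C:11]#[CH:6]>>C[Si](C)(C)[C:11]1=[CH:6][C@@H:2]2[N:7]=[N:3][C@@:1]1(C)[N:8]=[N:9]2`, and what does the calculation say about its barrier?

As drawn, from left to right, this step is a Diels-Alder reaction of an azine with an alkyne.

Two bonds have to be made: C1-C11 and C2-C6. No bond breaks outright in the drawing; the other changes are changes of bond order. One molecule, `C[c:1]1[n:3][n:7][cH:2][n:9][n:8]1`, is a six-membered ring of four nitrogens and two carbons, with C1 and C2 opposite each other across the ring. C1 carries a methyl group and C2 a hydrogen. The other molecule, `[CH:6]#[C:11][Si](C)(C)C`, is an alkyne with a trimethylsilyl group on C11 and a hydrogen on C6. In the ring, C1-N3, C1-N8, N7-C2 and N9-C2 each drop to a single bond, while N3-N7 and N8-N9 each rise to a double bond. C11-C6, triple in the alkyne, is drawn double in the product. New in the product is a bicyclic frame: C1, with its methyl group, and C2, with its hydrogen, are now bridgeheads, linked by three bridges of two atoms each: N3-N7, N8-N9 and C11-C6.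

Gas phase, electronic energies, barriers from the separated molecules; the geometries come from B3LYP-D3(BJ)/def2-SVP. This step's barrier reads 25.3 kcal/mol at B3LYP/def2-SVP and 14.6 kcal/mol at B3LYP-D3(BJ)/def2-SVP, a move by -10.7 kcal/mol. The class's own record, 182 steps computed alike: a median move of -9.1 kcal/mol, eight of ten from -10.9 kcal/mol to -7.2 kcal/mol: this step lies inside that span. The B3LYP-D3(BJ)/def2-SVP barrier of a next step computed alike is estimated from its B3LYP/def2-SVP barrier by adding the class's median, and 1.9 kcal/mol is the allowance: the sum lay that near in eight of ten or more of the steps counted. The bare distance between this step's two barriers is 10.7 kcal/mol; the median puts the sum at 16.2 kcal/mol, a distance of 1.6 kcal/mol: within the allowance. This step is itself among the 182 steps counted.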